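`C[S@:1](=[O:6])[S:3][CH2:7]C1CC1`

A methyl group sits on S1, which also bears the oxygen O6 and the sulfur S3 and is a stereocentre; on the other side of S3 stands C7, a carbon that carries the cyclopropyl ring and two hydrogens, one of them H7. The reaction as drawn is `C[S@:1](=[O:6])[S:3][CH2:7]C1CC1>>C[S:1][OH:6].C1CC1[CH:7]=[S:3]`. The step drawn here, read from left to right, is a syn elimination of a thiosulfinate over five centres, giving a thiocarbonyl compound and a sulfenic acid. The hydrogen H7 passes from C7 to O6: the H7-C7 bond breaks and the new H7-O6 bond forms. The S3-S1 bond breaks as well, which separates the two fragments. C7-S3 rises to a double bond, and S1-O6 drops to a single bond. In the products, S1 bears the methyl group and a hydroxyl group, O6 with the former H7, and C7 bears the cyclopropyl ring and one hydrogen beside S3. At the saddle point, S1, O6, H7, C7 and S3 form a ring of five atoms. On geometries from B3LYP-D3(BJ)/def2-SVP throughout: electronic energies in the gas phase, with barriers from the reactant at its lowest located minimum. 16.4 kcal/mol at B3LYP/def2-SVP, 18.2 kcal/mol at B3LYP-D3(BJ)/def2-SVP: this step's barrier moves by +1.8 kcal/mol between the two. In its class 96 steps are computed alike, median move +0.7 kcal/mol; between +0.1 kcal/mol and +1.9 kcal/mol fall eight of ten moves: this step lies inside that span. Here the allowance outweighs the class's median move, +0.7 kcal/mol; take the barrier at B3LYP/def2-SVP of a next step computed alike and add the median of its class; the barrier at B3LYP-D3(BJ)/def2-SVP should lie within 1.2 kcal/mol of that: among the steps counted the allowance covered eight of ten or more. With nothing added this step's barriers at B3LYP/def2-SVP and at B3LYP-D3(BJ)/def2-SVP lie 1.8 kcal/mol apart; the median puts the sum at 17.1 kcal/mol, a distance of 1.1 kcal/mol: within the allowance. The 96 steps counted include this step. A basis as small as def2-SVP describes oxidised sulfur poorly. This step's barrier is better taken from ωB97M-V/def2-TZVP, which on the same geometries gives 29.0 kcal/mol.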